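Faced with `C[N:3](C)C.C[CH:7](C)[F:9]>>C[N+:3](C)(C)[CH:7](C)C.[F-:9]`, the forecaster thought of the lone pair on N3 reaching C7 from the side opposite F9. The step drawn here, read from left to right, is a Menshutkin reaction (an amine with an alkyl halide). Partner A is `C[N:3](C)C`, which bears N3, and partner B is `C[CH:7](C)[F:9]`, which bears C7 and F9.

The drawing itself settles a few things. On the left N3 carries three methyl groups, and C7 carries two methyl groups, one hydrogen and F9. On the right N3 bears a positive charge and F9 stands alone as fluoride. N3-C7 forms and C7-F9 breaks. What does the drawing leave open? It leaves open how hard the step is, how long the two bonds are at the transition state, and what that transition state looks like.

The forecaster reasoned that fluorine would be the poorest halide leaving group because its bond to carbon would be strong and short. It reasoned that fluoride would gain relatively little from delocalization as a small, hard anion. The forecaster pictured the methyl groups on C7 and on N3 coming close during the backside approach. The methyl groups on C7 should also have to flatten into the central plane. The amine was thought to be a good but unexceptional nucleophile. The forecaster reasoned that the polar medium should help the transition state, since charge would appear from neutral partners. The forecaster concluded that the features pushing the barrier upward would outweigh that help.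

For the lengths, the forecaster reasoned that electrons reaching F9 would have to travel along the coordinate before C7-F9 yielded. It expected C7-F9 to be clearly stretched, while N3-C7 should remain clearly beyond its final single-bond length. In the forecaster's view that imbalance should mark the transition state as late.

What has to be known first is the height of the step. The level is ωB97M-V/def2-TZVP//B3LYP-D3(BJ)/ma-def2-SVP (with p functions on hydrogen) in a conductor-like polarizable continuum model of acetonitrile and the energies are given in free energy (low modes after Grimme, 1 M), unless something else is named; a barrier is counted from the complex of the two partners; the geometries were optimised in that medium too. For this step the calculation returns a 33.8 kcal/mol barrier in free energy (low modes after Grimme, 1 M) above the complex of the two partners at ωB97M-V/def2-TZVP//B3LYP-D3(BJ)/ma-def2-SVP (with p functions on hydrogen) in a conductor-like polarizable continuum model of acetonitrile. The blind forecast of 31.0 kcal/mol for the barrier in free energy (low modes after Grimme, 1 M) above the complex of the two partners at ωB97M-V/def2-TZVP//B3LYP-D3(BJ)/ma-def2-SVP (with p functions on hydrogen) in a conductor-like polarizable continuum model of acetonitrile lies 2.8 kcal/mol under the calculated value. Where does the path end in energy? Its two minima are separated by a reaction energy of 5.4 kcal/mol in free energy (low modes after Grimme, 1 M) between the minima at the two ends of the path at ωB97M-V/def2-TZVP//B3LYP-D3(BJ)/ma-def2-SVP (with p functions on hydrogen) in a conductor-like polarizable continuum model of acetonitrile.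

Now the geometry. What length does the breaking bond reach? The path opens with C7-F9 at 1.44 Å at the reactant end of the path, and next comes C7-F9 at 2.05 Å at the transition state. The forecast of 1.90 Å for C7-F9 is 0.15 Å shorter than the calculated value and counts as a hit. And the forming bond? The path closes with N3-C7 at 1.55 Å at the product end of the path, set against N3-C7 at 2.24 Å at the transition state. The forecast of 2.05 Å for N3-C7 is 0.19 Å shorter than the calculated value.

Lengths alone leave the electrons unaccounted for. What has to be known about their flow is which pair of frontier orbitals lies closer. The gap from the HOMO of partner B to the LUMO of partner A at B3LYP-D3(BJ)/ma-def2-SVP (with p functions on hydrogen), 9.3 eV, is larger than the gap from the HOMO of partner A to the LUMO of partner B at B3LYP-D3(BJ)/ma-def2-SVP (with p functions on hydrogen), 6.4 eV. To follow the electrons partner by partner, atom by atom and bond by bond, the terms come next. The charges are IAO charges and the bond orders are of Wiberg's kind, in the IAO basis, at B3LYP-D3(BJ)/ma-def2-SVP (with p functions on hydrogen). Does charge then pass between the partners? Partner A has given up 0.28 e of charge at the transition state, and partner B has taken up 0.28 e of charge at the transition state. N3 goes from a charge of -0.24 e on N3 at the reactant end of the path to a charge of -0.14 e on N3 at the transition state. C7 goes from a charge of 0.21 e on C7 at the reactant end of the path to a charge of 0.17 e on C7 at the transition state. F9 goes from a charge of -0.40 e on F9 at the reactant end of the path to a charge of -0.78 e on F9 at the transition state.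

That leaves the question of how much bonding remains at the saddle point. The optimised structure has a bond order of 0.33 for N3-C7 and a bond order of 0.28 for C7-F9. Those values need a scale running from one end of the path to the other. N3-C7 has covered 37% of the way to its product bond order, and C7-F9 has covered 67% of the way to its product bond order. The two forming and breaking bonds have made 52% of their change in bond order on average. C7-F9 is further along than N3-C7 at the transition state, with a synchronicity of 0.72 at the transition state. Is there an intermediate between the two ends? The path runs in one stage. As for the look of the transition state, the blind forecast that the transition state would be late does not hold: this is a central transition state.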